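`C[N+:7](C)([O-:6])[CH2:5][CH2:4]C=O`

Two methyl groups and O6 sit on N7, which bears a positive formal charge, while O6 bears a negative one; N7 is also bonded to the methylene carbon C5, and the next carbon, C4, carries an aldehyde group: `C[N+:7](C)([O-:6])[CH2:5][CH2:4]C=O>>C[N:7](C)[OH:6].O=C[CH:4]=[CH2:5]`.

The step drawn here, read from left to right, is a Cope elimination.

The reactant, `C[N+:7](C)([O-:6])[CH2:5][CH2:4]C=O`, is an amine oxide with a three-carbon chain on N7 that ends in the aldehyde group. C4 is a methylene carbon, and H4 is one of its two hydrogens. Two uncharged molecules stand on the product side. One is dimethylhydroxylamine, `C[N:7](C)[OH:6]`, whose hydroxyl group contains the new bond H4-O6. The other is acrolein, `[CH2:5]=[CH:4]C=O`, with C5 as its terminal methylene carbon and C4 bearing the aldehyde group and one hydrogen. H4 passes from C4 to O6, so H4-C4 breaks. C5-N7 breaks as well, which separates the two product molecules. C4-C5 rises to a double bond.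

The comparison is of electronic energies in the gas phase; by reaction energy is meant the difference between the separate, relaxed molecules of the two sides; both levels are run on one set of geometries, from B3LYP-D3(BJ)/def2-SVP. At B3LYP/def2-SVP this step's reaction energy is 0.0 kcal/mol; at B3LYP-D3(BJ)/def2-SVP it is 6.6 kcal/mol: the reaction energy shifts by +6.6 kcal/mol. Within the class, over 61 counted steps, the median shift is +8.2 kcal/mol, with eight of ten between +6.5 kcal/mol and +10.3 kcal/mol; this step, one of those counted, lies inside that span. Given a further step of the class, its reaction energy at B3LYP/def2-SVP plus 8.2 kcal/mol stands for the one at B3LYP-D3(BJ)/def2-SVP, with a margin of 2.1 kcal/mol, that span's farthest reach from its median; what the margin covers is the shift's spread among the counted steps, not the error of either level. On this step: 0.0 kcal/mol plus 8.2 kcal/mol gives 8.2 kcal/mol, against 6.6 kcal/mol at B3LYP-D3(BJ)/def2-SVP; the two values lie 1.6 kcal/mol apart, inside the margin.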